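Let us begin with what the forecaster has on the board and what it lacks. It has the two drawn structures, `C[NH:5][C:4](=[O:9])[CH:6]=[C:7](O)O` on the left and `C[NH:5][C:7](O)(O)[CH:6]=[C:4]=[O:9]` on the right, the list of bonds that change, and the name of the method. It has no energy, no optimised geometry, no bond order. We go through its reasoning, and then through the calculation, item by item.

What do the drawings say? The methylamino nitrogen N5 sits on the carbonyl carbon C4 in the reactant. In the product it sits on C7, the carbon that carries the two hydroxyl groups. C6 lies between C4 and C7. The bond N5-C7 forms and the bond N5-C4 breaks. C7-C6 drops to a single bond, and C4-C6 rises to a double bond. The atoms N5, C4, C6 and C7 make up a ring of four at the transition state, with O9 outside it.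

Now the forecast. The forecaster pictured one motion in which the nitrogen bridges its old carbon and its new one. It reasoned that a shift of this kind across a single carbon should be costly, since a four-membered arrangement would be forced on the atoms and the orbital alignment would be poor. The forecaster argued that the reactant would give up the conjugation of the nitrogen lone pair with the carbonyl group, and that the conjugation of the double bond with the carbonyl group would go as well. It thought that the two hydroxyl groups should make C7 an easier target for the nitrogen, so that the barrier would come down a little from that side. The methyl group on nitrogen was thought to matter hardly at all. From this the forecaster concluded that the climb would be a steep one. For the geometry, it expected the old bond to be strongly stretched and the new bond to be about as long, perhaps somewhat longer. The forecaster pictured a bridge with almost equal arms, and it guessed that the transition state would be central.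

We turn to the calculation, and we start with the geometry of the saddle point. The optimised structure has a single imaginary frequency of 248i cm-1. How does the nitrogen stand toward its new carbon? We find an N5-C7 distance of 2.05 Å at the transition state, which we can set beside an N5-C7 distance of 1.44 Å at the product end of the path. On this distance, the blind forecast of 2.05 Å for N5-C7 at the transition state was exactly right, which counts as a hit. Then the old bond to the carbonyl carbon. It starts from an N5-C4 distance of 1.44 Å at the reactant end of the path, and the saddle point shows an N5-C4 distance of 1.53 Å at the transition state. The forecast of 1.98 Å for N5-C4 was 0.45 Å too long.

Which of the two stretches carries the motion over the top? In the computed mode, of the stretching of the two forming and breaking bonds in the imaginary mode, N5-C7 makes up 95%.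

Next we want the height of the climb, and for that we need a convention: unless something else is named, an energy here is an electronic energy at M06-2X/def2-TZVP on geometries from B3LYP-D3(BJ)/def2-SVP in the gas phase, and a barrier is counted from the minimum at the reactant end of the path. With that fixed, the barrier in electronic energy above the minimum at the reactant end of the path in the gas phase, always with the saddle point and the minima on both sides as optimised at B3LYP-D3(BJ)/def2-SVP, comes to 46.2 kcal/mol at B3LYP-D3(BJ)/def2-SVP, 44.5 kcal/mol at ωB97M-V/def2-TZVP and 46.5 kcal/mol at M06-2X/def2-TZVP. For the height, then, the blind forecast of 47.0 kcal/mol for the barrier in electronic energy above the minimum at the reactant end of the path at M06-2X/def2-TZVP//B3LYP-D3(BJ)/def2-SVP in the gas phase was 0.5 kcal/mol too high, which counts as a hit. The far side of the path lies at a 25.4 kcal/mol reaction energy in electronic energy between the minima at the two ends of the path at M06-2X/def2-TZVP//B3LYP-D3(BJ)/def2-SVP in the gas phase.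

What remains is how far the bonds have come at the top. A word on definitions: bond orders are Wiberg bond orders in the IAO basis and charges are IAO charges, at B3LYP-D3(BJ)/def2-SVP. For the new bond, N5-C7 has covered 37% of the way to its product bond order at the transition state. For the old bond, N5-C4 has covered 17% of the way to its product bond order. Across the pair, the two forming and breaking bonds have made 27% of their change in bond order on average. The carbon frame at that point has C7-C6 with a bond order of 1.13 and C4-C6 with a bond order of 1.34. Where the saddle point lies along the path is our closing question: the blind forecast that the transition state would be central does not hold: the saddle point is early.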